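`C=CC[N+:3](=[CH2:7])[O-:4].C/[CH:5]=[CH:8]/C=O`

Before any energy is worth quoting, it has to be clear which bonds are at stake. Two new bonds must be made: C7-C5 forms, and O4-C8 forms. The partners are `C=CC[N+:3](=[CH2:7])[O-:4]` and `C/[CH:5]=[CH:8]/C=O`. In the first of them N3 carries a formal positive charge, is drawn with a double bond to the methylene carbon C7, and is bonded to O4, which carries the formal negative charge. In the second, C5 bears a methyl group and C8 bears the aldehyde group. C7-N3 drops to a single bond. C5-C8 drops to a single bond as well. The product `C=CC[N:3]1[CH2:7][C@@H:5](C)[C@H:8](C=O)[O:4]1` holds a five-membered ring made of N3, C7, C5, C8 and O4; the allyl group on N3 and the aldehyde group on C8 are carried through unchanged. The reacting atoms form a ring of five atoms at the transition state, and the arrangement studied is the exo one, with the enal s-cis.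

What remains open? Where on the path does the transition state lie? How high is it? Do the two new bonds change at one pace or one after the other?

None of this can be weighed until the terms are fixed. On the yardstick for bonding: by bond order is meant the Wiberg bond order in the IAO basis, by charge the IAO charge. On the energies: barriers are counted from the complex of the two partners; unless something else is named they are given in electronic energy, in the gas phase, at B3LYP-D3(BJ)/def2-SVP.

The place to begin looking is near the reactant end, at the two gaps that have to close, between C7 and C5 and between O4 and C8. The computed path shows that at 24% of the stretch of the path in which the bonds change the electronic energy at B3LYP-D3(BJ)/def2-SVP in the gas phase is 8.3 kcal/mol above the complex of the two partners, with C7-C5 at 2.27 Å (bond order 0.23), O4-C8 at 2.46 Å (0.12).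

The next thing to know is where the top of the climb stands. According to the calculation, the transition state lies at 41% of the stretch of the path in which the bonds change. How high is that top? The path's own answer is an 11.5 kcal/mol barrier in electronic energy above the complex of the two partners at B3LYP-D3(BJ)/def2-SVP in the gas phase. A sceptic wants a second opinion on the same geometry, and it comes out as a 15.6 kcal/mol barrier in electronic energy above the complex of the two partners at ωB97M-V/def2-TZVP//B3LYP-D3(BJ)/def2-SVP in the gas phase.

Now the question of sequence, which drawn arrows leave open. Each bond has its own midpoint: C7-C5 is half changed at 40% of the stretch of the path in which the bonds change, while O4-C8 is half changed at 66% of that stretch. As for the sequence, along the path C7-C5 changes before O4-C8.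

What is left to check is the product end, where both contacts of the new ring can be inspected once again, along with the energy relative to the start. There, at 99% of the stretch of the path in which the bonds change the electronic energy at B3LYP-D3(BJ)/def2-SVP in the gas phase is 9.8 kcal/mol below the complex of the two partners, with C7-C5 at 1.56 Å (bond order 0.95), O4-C8 at 1.56 Å (0.86).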